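Nitrogen-bearing groups stand on or beside every reacting carbon of this step, drawn as `N#[C:1][CH2:7]/[C:3](N)=[CH:5]/N>>N#[C:1][CH:5](N)[C:3](N)=[CH2:7]`. By its class are meant the steps of two public data sets, computed anew, that share its pattern of bonds formed, broken and changed in order between the same elements. The reactant is an open chain of three carbons, C7, C3 and C5, with a cyano group at one end. C7 is a methylene carbon: it carries two hydrogens, the cyano carbon C1 and its neighbour C3. C3 carries an amino group and no hydrogen, and a double bond joins it to C5. C5 carries one hydrogen and a second amino group. The two amino groups therefore stand on the two ends of the carbon-carbon double bond, and the cyano group stands on the methylene carbon next to that double bond. C1 holds its nitrogen by a triple bond and has C7 as its one carbon neighbour. No atom on either side of the reaction carries a formal charge, and neither side has a ring as drawn.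

Set side by side, the two structures show the cyano group on a new carbon. C7-C1 breaks and C5-C1 forms in the same step, and the nitrogen stays on C1 throughout. C7-C3 rises to a double bond, and C3-C5 drops to a single bond. Neither amino group changes its carbon, and no hydrogen does. At the saddle point the reacting atoms C1, C5, C3 and C7 form a ring of four atoms. In the product, C5 bears a hydrogen, an amino group and the cyano group, and C7 is a terminal methylene carbon double-bonded to C3. Both barriers are electronic energies in the gas phase, counted from the minimum at the reactant end of the path, on geometries from B3LYP-D3(BJ)/def2-SVP. The barrier of this step: 76.8 kcal/mol at M06-2X/def2-TZVP; 75.4 kcal/mol at ωB97M-V/def2-TZVP; the move, -1.4 kcal/mol. The class's own record, 808 steps computed alike: a median move of +0.4 kcal/mol, eight of ten from -1.1 kcal/mol to +2.2 kcal/mol: this step lies under the lower end of that span. The class's median move, +0.4 kcal/mol, is small: what counts on a next step of this class computed alike is the allowance: the barrier at M06-2X/def2-TZVP with the median added came within 1.8 kcal/mol of the barrier at ωB97M-V/def2-TZVP in eight of ten or more of these steps. This step's own sum, 77.2 kcal/mol, misses its barrier at ωB97M-V/def2-TZVP by 1.8 kcal/mol: within the allowance; that allowance is the span's longer side: a step can lie beyond the nearer end of the span and within the allowance; taken as it is, the barrier at M06-2X/def2-TZVP misses that at ωB97M-V/def2-TZVP by 1.4 kcal/mol; this step is itself among the 808 steps counted.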